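Start with the drawing: `CC(=O)/[CH:6]=[N+:1](\C)[CH2-:9].C/[CH:5]=[CH:2]\OC(F)(F)F>>CC(=O)[C@@H:6]1[N:1](C)[CH2:9][C@@H:2](OC(F)(F)F)[C@H:5]1C`. The dipole `[CH2-:9]/[N+:1](C)=[CH:6]/[C:3](C)=O` is common to both reactions. Its end C6 carries an acetyl group, its end C9 is a bare methylene, and N1 in the middle bears a methyl group. The alkene has a methyl group on C5 in both reactions. What differs? Only the group on C2. In `C/[CH:5]=[CH:2]\OC(F)(F)F` that group is trifluoromethoxy, with an oxygen bonded straight to C2; in `C/[CH:5]=[CH:2]\CC#N` it is cyanomethyl, with a methylene carbon on C2 and the cyano group attached to that carbon. Two bonds form, C6-C5 and C9-C2. You have changed a group on an atom that gains a bond.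

What would you expect from the structures alone? The forecaster reasoned that C9 would be the nucleophilic end of the dipole and would attack C2. It expected the cyanomethyl group to pull density inductively and to leave C2 slightly receptive to C9. The forecaster argued that the oxygen on C2 would still push density into the alkene and would make C2 a less welcoming site. The forecaster expected the lower barrier for the cyanomethyl member, and it guessed a size for the gap.

The setting, unless another is named: electronic energy, ωB97M-V/def2-TZVP//B3LYP-D3(BJ)/def2-SVP, the gas phase, with a barrier measured from the separated molecules. The blind forecast that the cyanomethyl member would have the lower barrier holds: the barrier in electronic energy above the separated molecules at ωB97M-V/def2-TZVP//B3LYP-D3(BJ)/def2-SVP in the gas phase for the cyanomethyl member, 3.6 kcal/mol, is lower than that for the trifluoromethoxy member, 5.5 kcal/mol. As for the size of the gap, the blind forecast of 2.5 kcal/mol for the gap by which the cyanomethyl member would lie below the other, both barriers taken in electronic energy above the separated molecules at ωB97M-V/def2-TZVP//B3LYP-D3(BJ)/def2-SVP in the gas phase, came out 0.6 kcal/mol too large, which counts as a hit. What does the swap on C2 do to the barrier? The barrier in electronic energy above the separated molecules at ωB97M-V/def2-TZVP//B3LYP-D3(BJ)/def2-SVP in the gas phase of the trifluoromethoxy member lies 1.9 kcal/mol above that of the cyanomethyl member.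

Now go to the transition states. The group sits on C2. The bond to ask about next is C9-C2. In the optimised structures, C9-C2 at the transition state of the cyanomethyl member, 2.29 Å, is longer than that bond at the transition state of the trifluoromethoxy member, 2.24 Å. What about C6-C5, at the other end of the dipole? Take each member in turn. C6-C5 at the transition state of the cyanomethyl member, 2.43 Å, is longer than C9-C2, 2.29 Å. In the other member, C9-C2 at the transition state of the trifluoromethoxy member, 2.24 Å, is shorter than C6-C5, 2.46 Å.

One more measure is at hand: the bond orders are of Wiberg's kind, in the IAO basis, at B3LYP-D3(BJ)/def2-SVP. How far have the two forming bonds come by that measure? The two members are about the same in the mean share of their change in bond order that the two forming bonds have made and the synchronicity, all at the transition state, and the transition state is early in both members.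

Where does each path end? The trifluoromethoxy member gives the ring `CC(=O)[C@H]1[C@H](C)[C@H](OC(F)(F)F)CN1C`, and the cyanomethyl member gives the ring `CC(=O)[C@H]1[C@H](C)[C@H](CC#N)CN1C`. For these two products, the reaction energy in electronic energy between the separate, relaxed molecules of the two sides at ωB97M-V/def2-TZVP//B3LYP-D3(BJ)/def2-SVP in the gas phase for the cyanomethyl member, -60.9 kcal/mol, and that for the trifluoromethoxy member, -61.3 kcal/mol, are about the same. Finally, go back to the barriers: the barrier in electronic energy above the separated molecules at B3LYP-D3(BJ)/def2-SVP in the gas phase for the cyanomethyl member, -0.4 kcal/mol, is lower than that for the trifluoromethoxy member, 1.2 kcal/mol.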